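`O=[C:4]([CH:6]=[N+:2]=[N-:3])[CH2:9]Cc1c(F)c(F)c(F)c(F)c1F`

Three bonds have to change outright in this step: C9-C6 forms, C9-C4 breaks and C6-N2 breaks. Put in terms of atoms, the methylene carbon C9 shifts from the carbonyl carbon C4 onto the neighbouring carbon C6, and the two nitrogen atoms N2 and N3 depart from C6 as one small molecule. The whole change, with its labels, is `O=[C:4]([CH:6]=[N+:2]=[N-:3])[CH2:9]Cc1c(F)c(F)c(F)c(F)c1F>>[N:3]#[N:2].O=[C:4]=[CH:6][CH2:9]Cc1c(F)c(F)c(F)c(F)c1F`.

The starting material is `O=[C:4]([CH:6]=[N+:2]=[N-:3])[CH2:9]Cc1c(F)c(F)c(F)c(F)c1F`, one open-chain molecule that carries an aromatic ring at its far end. At the other end stands a diazo group. C6 bears one hydrogen and a double bond to N2, and N2 bears a double bond to N3; N2 has the formal positive charge and N3 the formal negative charge. C6 is attached to the carbonyl carbon C4, which holds the oxygen and, on its other side, C9. C9 is a methylene group, and a further methylene group joins it to the ring. The ring is six-membered and all carbon, and it is a pentafluorophenyl group: every ring position beside the point of attachment and beyond it bears a fluorine.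

Two products come out of the one reactant. The organic one is `O=[C:4]=[CH:6][CH2:9]Cc1c(F)c(F)c(F)c(F)c1F`, a ketene. In it, C4-C6 rises to a double bond. C4 keeps its oxygen and now holds only that oxygen and C6. C6 keeps its hydrogen and carries the chain through C9. The two methylene groups stay linked to each other, and the pentafluorophenyl group stays at the end of the chain with all five fluorines in place. The other product is `[N:3]#[N:2]`, the nitrogen molecule, in which N2 and N3 are joined by a triple bond.

A card of this reaction's class is counted over 56 reactions that we have computed ourselves, each with a path that joins its two ends; each is, as drawn, a Wolff rearrangement; all of them start from a diazoketone in which a primary carbon shifts (Wolff); this reaction, of which the same holds, is not among them. A barrier counts from the minimum at the reactant end of the path; all energies are electronic, at ωB97M-V/def2-TZVP//B3LYP-D3(BJ)/def2-SVP in the gas phase. On the card the middle eight tenths of the barriers run from 33.0 kcal/mol to 36.1 kcal/mol, around a median of 34.0 kcal/mol: that median is the estimate for this reaction. With each member left out in turn, the median of the others misses its barrier by 1.0 kcal/mol on the mean and comes within two kcal/mol for 88% of them. This reaction's calculated barrier is 34.6 kcal/mol. Against the card's middle eight tenths this barrier lies inside the span. The estimate came out 0.6 kcal/mol too low, a miss about as large as the card's mean error of 1.0 kcal/mol. At the saddle point, C9-C6 measures 2.20 Å to 2.24 Å in eight of ten of the card's reactions; the estimate, their median, is 2.22 Å, the calculated length 2.21 Å, 0.01 Å apart; C9-C4 measures 1.59 Å to 1.64 Å in eight of ten of the card's reactions; the estimate, their median, is 1.60 Å, the calculated length 1.60 Å, 0.00 Å apart; C6-N2 measures 2.11 Å to 2.23 Å in eight of ten of the card's reactions; the estimate, their median, is 2.19 Å, the calculated length 2.23 Å, 0.04 Å apart. Judged by how far the bond changes have come, the transition state is central.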